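Begin at the reactant end and accept only what the drawing shows: `CC[CH2:6][C:4]1([Se@@:5](C)=[O:1])CCCC1>>CC[CH:6]=[C:4]1CCCC1.C[Se:5][OH:1]`. The step drawn here, read from left to right, is a selenoxide syn elimination.

Take the left side on its own, `CC[CH2:6][C:4]1([Se@@:5](C)=[O:1])CCCC1`, and check it atom by atom. A five-membered carbon ring holds C4, and C4 carries the selenium atom Se5. Se5 carries a methyl group and the oxygen O1. Also on C4 stands the open chain, through its carbon C6, and C6 carries the hydrogen H6 along with an ethyl group. At this end of the path H6 is bonded to C6 and has no bond to O1.

Now compare the right side, where two molecules stand. One is the alkene `CC[CH:6]=[C:4]1CCCC1`, with the ring and the chain joined through C6 and C4. The other is `C[Se:5][OH:1]`, in which selenium keeps its methyl group and O1 carries the former H6. Read off the two sides, one bond forms and two break: H6-O1 forms, H6-C6 breaks and C4-Se5 breaks. C6-C4 rises to a double bond, and Se5-O1 drops to a single bond. That much is plain from the drawing. A drawing carries no energy and no path, and for those only the calculation can speak.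

Two conventions have to be fixed here. Unless the sentence names something else, read every energy as electronic energy at B3LYP-D3(BJ)/def2-SVP in the gas phase and every barrier as measured from the minimum at the reactant end of the path. The bond orders are of Wiberg's kind, in the IAO basis and the charges are IAO charges.

Where along the stretch does the transition state lie? 62% of the stretch of the path in which the bonds change lies before the transition state. What do H6-O1, H6-C6 and C4-Se5 look like at that place? The point at 62% of the stretch of the path in which the bonds change has an electronic energy at B3LYP-D3(BJ)/def2-SVP in the gas phase of 16.5 kcal/mol above the minimum at the reactant end of the path, with 1.37 Å for H6-O1 (bond order 0.33), 1.26 Å for H6-C6 (0.56), 2.62 Å for C4-Se5 (0.37).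

How high is the barrier, when two levels of theory are asked? The calculation gives a barrier of 16.5 kcal/mol at B3LYP-D3(BJ)/def2-SVP in the gas phase, in electronic energy, above the minimum at the reactant end of the path, and beside it stands a barrier of 24.9 kcal/mol at ωB97M-V/def2-TZVP//B3LYP-D3(BJ)/def2-SVP in the gas phase, in electronic energy, above the minimum at the reactant end of the path.

Is this transition state early, late or neither, and by what measure? Early or late is judged here by the bond orders: on average the three forming and breaking bonds have come 45% of their way at the transition state (early under 40%, late over 60%), which makes it central; the place on the way, in per cent of the stretch, is a second measure. The path runs in one stage.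

Now back to H6, and to the atoms on either side of it, O1 and C6. How firmly does the former H6 sit on O1 further down the path, and what remains of H6-C6 and C4-Se5 there? The point at 97% of the stretch of the path in which the bonds change has an electronic energy at B3LYP-D3(BJ)/def2-SVP in the gas phase of 0.5 kcal/mol above the minimum at the reactant end of the path, with 0.99 Å for H6-O1 (bond order 0.79), 1.87 Å for H6-C6 (0.08), 2.88 Å for C4-Se5 (0.07).

At 97% of that stretch the path is not yet at its end: the energy there lies 10.8 kcal/mol above the minimum at the product end of the path. The step has a reaction energy of -10.3 kcal/mol at B3LYP-D3(BJ)/def2-SVP in the gas phase, in electronic energy, between the minima at the two ends of the path.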